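`CC[C:3](C)=[C:1]=O.FC(F)[CH:2]=[O:8]`

C3 carries an ethyl group and a methyl group and is doubly bonded to C1, and C1 holds the terminal oxygen of `CC[C:3](C)=[C:1]=O`. C2 is the carbonyl carbon of the aldehyde `[O:8]=[CH:2]C(F)F`; it bears a difluoromethyl group and a hydrogen, and its double bond runs to O8. C3-C2 and C1-O8 form in this step, and C3-C1 and C2-O8 each drop to a single bond. The product `CC[C@@]1(C)C(=O)O[C@@H]1C(F)F` has a four-membered ring that contains an ester group.

The forecaster reasoned that the difluoromethyl group would make the aldehyde a better electrophile than a simple alkyl aldehyde. It argued that an uncatalyzed cycloaddition of this kind would still have to pay for charge separation, but that the activated aldehyde should bring the barrier down from the values expected for unactivated partners. For the reaction energy, the forecaster reasoned that two pi bonds would be exchanged for two sigma bonds. It expected the change from ketene to ester-type carbonyl to release energy, and it expected the closing four-membered ring to offset part of that gain. It concluded that the step should run clearly downhill.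

For what follows, energies are given in electronic energy at ωB97M-V/def2-TZVP//B3LYP-D3(BJ)/def2-SVP in the gas phase, unless something else is named, and a barrier is counted from the separated molecules. For this step the calculation finds a barrier in electronic energy above the separated molecules at ωB97M-V/def2-TZVP//B3LYP-D3(BJ)/def2-SVP in the gas phase that comes to 20.7 kcal/mol. The blind forecast of 25.0 kcal/mol for the barrier in electronic energy above the separated molecules at ωB97M-V/def2-TZVP//B3LYP-D3(BJ)/def2-SVP in the gas phase lies 4.3 kcal/mol over the calculated value.

Electronic energy is the first of several kinds in which this same saddle point can be quoted. Zero-point energy brings a barrier in electronic energy with zero-point energy above the separated molecules at ωB97M-V/def2-TZVP//B3LYP-D3(BJ)/def2-SVP in the gas phase that comes to 22.2 kcal/mol. The enthalpy of activation is the enthalpy of the transition state minus that of the reactants, which adds zero-point and thermal vibrational energy to the electronic energy. For this quantity the calculation has a barrier in enthalpy above the separated molecules at ωB97M-V/def2-TZVP//B3LYP-D3(BJ)/def2-SVP in the gas phase that comes to 21.4 kcal/mol. The harmonic treatment of the vibrations then gives a barrier in free energy (harmonic, 1 atm) above the separated molecules at ωB97M-V/def2-TZVP//B3LYP-D3(BJ)/def2-SVP in the gas phase that comes to 35.7 kcal/mol. The treatment of the low modes gives a barrier in free energy (low modes after Grimme, 1 atm) above the separated molecules at ωB97M-V/def2-TZVP//B3LYP-D3(BJ)/def2-SVP in the gas phase that comes to 36.2 kcal/mol. For the other standard state the two treatments give a barrier in free energy (harmonic, 1 M) above the separated molecules at ωB97M-V/def2-TZVP//B3LYP-D3(BJ)/def2-SVP in the gas phase that comes to 33.8 kcal/mol and a barrier in free energy (low modes after Grimme, 1 M) above the separated molecules at ωB97M-V/def2-TZVP//B3LYP-D3(BJ)/def2-SVP in the gas phase that comes to 34.3 kcal/mol.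

The starting point of the count is a question of its own. A second zero gives a barrier in electronic energy above the complex of the two partners at ωB97M-V/def2-TZVP//B3LYP-D3(BJ)/def2-SVP in the gas phase that comes to 25.0 kcal/mol. With the low modes treated as before, the same zero gives a barrier in free energy (low modes after Grimme, 1 atm) above the complex of the two partners at ωB97M-V/def2-TZVP//B3LYP-D3(BJ)/def2-SVP in the gas phase that comes to 27.1 kcal/mol. Counted from the complex of the two partners the barrier in electronic energy at B3LYP-D3(BJ)/def2-SVP in the gas phase is 7.5 kcal/mol higher than counted from the separated molecules. Keep basis-set superposition in mind: with a double-zeta basis, partners that sit close use each other's basis functions, so the complex and the saddle point both come out a few kcal/mol too low relative to the separated molecules.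

The product end of the path remains. For it the calculation gives a -40.9 kcal/mol reaction energy in electronic energy between the separate, relaxed molecules of the two sides at ωB97M-V/def2-TZVP//B3LYP-D3(BJ)/def2-SVP in the gas phase. The blind forecast of -22.0 kcal/mol for the reaction energy in electronic energy between the separate, relaxed molecules of the two sides at ωB97M-V/def2-TZVP//B3LYP-D3(BJ)/def2-SVP in the gas phase lies 18.9 kcal/mol over the calculated value.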